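Ring to keep in my head: at the saddle point of `C[Si](C)(C)[N:8]=[N+:7]=[N-:3].Br[C:6]#[CH:9]>>C[Si](C)(C)[n:8]1[n:7][n:3][c:6](Br)[cH:9]1` the reacting atoms form a ring of five, N8, N7, N3, C6 and C9.

Walk round it from the azide side. In `C[Si](C)(C)[N:8]=[N+:7]=[N-:3]` a trimethylsilyl group is bonded through silicon to N8. N8 is drawn double to N7 and N7 double to N3, with a formal plus on N7 and a formal minus on the terminal N3. So the nitrogen chain has two ends, N8 and N3, and N7 stands between them. The other partner, `[CH:9]#[C:6]Br`, is a two-carbon unit: C6 carries the bromine, C9 carries the hydrogen, and C9-C6 is drawn triple.

Now pair the ends. N8-C9 forms and N3-C6 forms, two new bonds in the same step, and they close the ring of `C[Si](C)(C)[n:8]1[cH:9][c:6](Br)[n:3][n:7]1`. Nothing leaves: every atom of both partners stands in the product. The silicon-nitrogen bond on N8 and the carbon-bromine bond on C6 are not among the bonds that change, so the silyl group stays on N8 and the bromine stays on C6. Going round the product ring, N8 and C6 are separated by C9 on one side and by N7 and N3 on the other, and C9 keeps its hydrogen.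

The three old bonds in the ring are N8-N7, N7-N3 and C9-C6: drawn double, double and triple in the partners, and all of them ring bonds in the product. The drawing of the product carries no formal charges.

How high is this step's barrier?

Each number in a solvent rests on single points at the gas-phase geometries, in electronic energy at B3LYP-D3(BJ)/def2-SVP, and is set against the gas phase; the barrier is counted from the complex of the two partners; up to 0.5 kcal/mol counts as about the same. The calculation gives a barrier of 22.1 kcal/mol in the gas phase. For acetonitrile, the conductor-like model raises the barrier by 0.2 kcal/mol; SMD lowers it by 0.7 kcal/mol: the first counts as about the same as in the gas phase. For toluene, the conductor-like model raises the barrier by 0.2 kcal/mol; SMD lowers it by 0.8 kcal/mol: the first counts as about the same as in the gas phase. Acetonitrile and toluene leave the barrier about where the other does, 0.0 kcal/mol apart, both in the conductor-like model. The charges are IAO charges. The labelled atoms are the three nitrogens N8, N7 and N3 of the azide chain and the two alkyne carbons C6 and C9, and the bonds that change at them are the new N8-C9 and N3-C6 and the existing N8-N7, N7-N3 and C9-C6. Signs aside, the labelled atoms bear 0.28 e less charge at the transition state than at the reactant end of the path. In every 100 steps computed alike whose labelled atoms bear over 0.10 e less charge, signs aside, at the transition state, acetonitrile in the conductor-like model lowers the barrier in 31, raises it in 33 and leaves it about the same in 36: this step belongs to the 36 with about the same barrier; in SMD acetonitrile lowers this step's barrier.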